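Look at what the drawing puts on the reacting atoms: `CC(=O)C[S:2]C.[CH3:3][Br:8]>>CC(=O)C[S@@+:2](C)[CH3:3].[Br-:8]`. On the left, S2 carries a methyl group on one side and a methylene carbon on the other, and that methylene carbon is joined to a ketone carbonyl. C3 is a methyl carbon with three hydrogens, and Br8 is the only other atom on it. The step drawn here, read from left to right, is a bimolecular alkylation of a sulfide by an alkyl halide to a sulfonium salt. What must change? S2-C3 forms and C3-Br8 breaks. S2 has no formal charge as drawn on the left, and in `CC(=O)C[S+](C)C` it bears three carbons and a positive formal charge. Br8 appears on the right as `[Br-]`.

What would you forecast from these structures alone? The forecaster reasoned that the polar medium would stabilise the ions and that the step would be close to thermoneutral or mildly exothermic. A transition state near the middle of the path should come from that. The forecaster expected the loosening of C3-Br8 to run slightly ahead of the bonding in S2-C3, since the methyl carbon would have to begin releasing bromide before it could accept much bonding from sulfur. The forecaster guessed a height for the barrier from a neutral sulfide meeting an accessible methyl carbon. The path should pass through one transition state in a single stage, with no intermediate on the way.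

Now to the calculation: energies are given in electronic energy at B3LYP-D3(BJ)/ma-def2-SVP (with p functions on hydrogen) in a conductor-like polarizable continuum model of acetonitrile, unless something else is named, and a barrier is counted from the complex of the two partners; the geometries were optimised in that medium too. For the bonds, bond orders are Wiberg bond orders in the IAO basis and charges are IAO charges. Take S2-C3 and C3-Br8 on the climb: at 24% of the stretch of the path in which the bonds change the electronic energy at B3LYP-D3(BJ)/ma-def2-SVP (with p functions on hydrogen) in a conductor-like polarizable continuum model of acetonitrile is 10.7 kcal/mol above the complex of the two partners, with S2-C3 at 2.68 Å (bond order 0.16), C3-Br8 at 2.24 Å (0.78).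

Where does the transition state lie? The transition state lies at 49% of the stretch of the path in which the bonds change. The blind forecast that the transition state would be central holds: the two forming and breaking bonds have made 48% of their change in bond order at the transition state, on average: by that measure (under 40% early, over 60% late) it is central; where it lies on the way, in per cent of the stretch, is another measure.

How high is the barrier? The calculation finds a barrier in electronic energy above the complex of the two partners at ωB97M-V/def2-TZVP//B3LYP-D3(BJ)/ma-def2-SVP (with p functions on hydrogen) in a conductor-like polarizable continuum model of acetonitrile that comes to 21.4 kcal/mol. Beside it stands a barrier in electronic energy above the complex of the two partners at B3LYP-D3(BJ)/ma-def2-SVP (with p functions on hydrogen) in a conductor-like polarizable continuum model of acetonitrile that comes to 15.8 kcal/mol. The blind forecast of 20.0 kcal/mol for the barrier in electronic energy above the complex of the two partners at B3LYP-D3(BJ)/ma-def2-SVP (with p functions on hydrogen) in a conductor-like polarizable continuum model of acetonitrile lies 4.2 kcal/mol over the calculated value.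

As for the sequence of the two bonds, the blind forecast that C3-Br8 would change before S2-C3 along the path stays open: the calculation does not settle it. The forecast that the path would run in one stage holds: along the path the bonds change in one stage.

Look again at S2, C3 and Br8 on the far side of the saddle point: at 97% of the stretch of the path in which the bonds change the electronic energy at B3LYP-D3(BJ)/ma-def2-SVP (with p functions on hydrogen) in a conductor-like polarizable continuum model of acetonitrile is 1.0 kcal/mol above the complex of the two partners, with S2-C3 at 1.90 Å (bond order 0.92), C3-Br8 at 2.95 Å (0.06). At 97% of that stretch the path is not yet at its end: the energy there lies 9.3 kcal/mol above the minimum at the product end of the path. In the calculation, the step as a whole has a reaction energy of -8.3 kcal/mol in electronic energy between the minima at the two ends of the path at B3LYP-D3(BJ)/ma-def2-SVP (with p functions on hydrogen) in a conductor-like polarizable continuum model of acetonitrile.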